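Which bonds are new and which are gone in the step drawn here, and what sits at its reacting atoms? The reaction is `C[C:6]#[N+:5][N-:8][C:1](c1ccc([N+](=O)[O-])cc1)=[C:10](C)[CH3:2]>>C/[CH:6]=[N:5]/[N:8]=[C:1](/c1ccc([N+](=O)[O-])cc1)[C:10](C)=[CH2:2]`. On the left, C6 bears a methyl group and a triple bond to N5; N5 carries a formal positive charge and its neighbour N8 a formal negative charge. N8 is bonded to C1, which bears a para-nitrophenyl group and a double bond to C10. C10 bears two methyl groups; the carbon of one of them is C2, and H2 is one of the three hydrogens on C2. The step drawn here, read from left to right, is a [1,6] shift of hydrogen from a methyl group, cis to the dipole on the far carbon of the vinyl group, to the nitrile carbon of an N-vinyl nitrile imine, giving an azine. This shift is one of two rival steps of this nitrile imine, and this calculation does not show it to beat the other, ring closure to a 4H-pyrazole.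

On the product side, the former H2 is bonded to C6. The H2-C6 bond is new and the H2-C2 bond is gone: H2 passes from C2 to C6, which then bears the former H2 and its methyl group. The N5-C6 triple bond is drawn as a double bond in the azine, and the formal charges on N5 and N8 are gone. The C1-N8 bond rises to a double bond. The azine is a chain of C6, N5, N8 and C1 with two carbon-nitrogen double bonds, joined through a nitrogen-nitrogen single bond. The C10-C1 bond drops to a single bond. The C2-C10 bond rises to a double bond, with C2 as a methylene end. C1 bears the para-nitrophenyl group and an isopropenyl group made up of C10, C2 and the methyl group on C10.

The comparison is of electronic energies in the gas phase; each reaction energy is taken between the reactant and the product, each at its lowest located minimum; the two levels differ in how the energy is computed, not in the structures: the geometries are those of B3LYP-D3(BJ)/def2-SVP. This step's reaction energy reads -20.7 kcal/mol at B3LYP-D3(BJ)/def2-SVP and -21.8 kcal/mol at B3LYP-D3(BJ)/def2-TZVP, a shift of -1.1 kcal/mol. In this class, with 99 steps counted, the shift has its median at -1.4 kcal/mol; -1.9 kcal/mol to -0.7 kcal/mol holds eight of ten; this step, one of those counted, lies inside that span. As to a further step of the class, take 1.4 kcal/mol off the value at B3LYP-D3(BJ)/def2-SVP, and the result estimates that step's reaction energy at B3LYP-D3(BJ)/def2-TZVP, allowing 0.7 kcal/mol, that span's farthest reach from its median; it is the shift's spread that the margin measures: how near either level comes to the true value is another matter. This step by the rule: -20.7 kcal/mol less 1.4 kcal/mol comes to -22.1 kcal/mol; the calculation at B3LYP-D3(BJ)/def2-TZVP has -21.8 kcal/mol, a gap of 0.3 kcal/mol, inside the margin; if the 1.4 kcal/mol is left out, the gap comes to 1.1 kcal/mol.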